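Let us put the reactant on the board, `[H]/N=[CH:5]/[CH:3](C)[C:4](=O)O`, and read what sits where. C5 is the imine carbon: it is doubly bonded to nitrogen and carries H5. Next to it stands C3, a saturated carbon with a methyl group and one hydrogen of its own. C3 in turn holds C4, the carbon of the carboxylic acid group. The products are `C[CH:3]=[C:5]=N` and `O=[CH:4]O`. Going from one side to the other, C5-H5 breaks, C4-H5 forms, and C3-C4 breaks. C3-C5, drawn single in the reactant, rises to a double bond in the cumulated product. H5 has to travel from C5 to C4 across C3, so at the transition state the reacting atoms C5, C3, C4 and H5 close a ring of four atoms.

What would one say from the drawing alone? The forecaster reasoned that a hydrogen bridging two carbons separated by a third would have poor overlap, so that the barrier should be very costly, with the cumulated product expected to help only somewhat. The forecaster pictured C3-C4 as the weak and polarisable bond that would lengthen first. It reasoned that electron density would gather on C3 and spread toward the imine, and that H5 would slide across only once C4 had become short of electrons. The forecaster concluded that the path would have a single saddle point but two recognisable stages. The forecaster judged that the saddle point should lie near the middle of the path, since it expected the cleavage to be advanced and the hydrogen to be about midway there.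

Now we walk the path. Two conventions before any value goes on the board: by bond order is meant the Wiberg bond order in the IAO basis, and unless something else is named, an energy here is an electronic energy at B3LYP-D3(BJ)/def2-SVP in the gas phase, and a barrier is counted from the minimum at the reactant end of the path.

We look at H5 between its two carbons, and at the carbon-carbon bond beside it: at 26% of the stretch of the path in which the bonds change the electronic energy at B3LYP-D3(BJ)/def2-SVP in the gas phase is 88.4 kcal/mol above the minimum at the reactant end of the path, with C4-H5 at 1.35 Å (bond order 0.51), C5-H5 at 1.74 Å (0.29), C3-C4 at 1.60 Å (0.81). For the two bonds to hydrogen, along the path C5-H5 and C4-H5 change together. On the sequence of hydrogen transfer and carbon-carbon cleavage, the blind forecast that C3-C4 would change before C5-H5 along the path does not hold: along the path C5-H5 changes before C3-C4.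

Where does the saddle point come? In the calculation the transition state comes at 33% of the stretch of the path in which the bonds change. The blind forecast that the transition state would be central holds: judged by how far the bond changes have come, the transition state is central.

How high is it? The top of the path stands as a 90.7 kcal/mol barrier in electronic energy above the minimum at the reactant end of the path at B3LYP-D3(BJ)/def2-SVP in the gas phase. A single point on the same geometry yields a 92.2 kcal/mol barrier in electronic energy above the minimum at the reactant end of the path at ωB97M-V/def2-TZVP//B3LYP-D3(BJ)/def2-SVP in the gas phase. As for the height, the blind forecast of 62.0 kcal/mol for the barrier in electronic energy above the minimum at the reactant end of the path at B3LYP-D3(BJ)/def2-SVP in the gas phase was 28.7 kcal/mol too low.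

Past the top, what remains to watch is the link between C3 and the departing acid carbon. Near the product end, at 98% of the stretch of the path in which the bonds change the electronic energy at B3LYP-D3(BJ)/def2-SVP in the gas phase is 53.0 kcal/mol above the minimum at the reactant end of the path, with C4-H5 at 1.11 Å (bond order 0.89), C5-H5 at 2.38 Å (0.00), C3-C4 at 2.20 Å (0.16). And regarding the overall shape of the path: the blind forecast that the path would run in two stages does not hold: the path runs in one stage.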